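`C[SiH:8](C)[CH2:3]/[CH:5]=[CH:1]/c1cccc([N+](=O)[O-])c1>>C[SiH:8](C)[C@H:1](c1cccc([N+](=O)[O-])c1)[CH:5]=[CH2:3]`

`C[SiH:8](C)[CH2:3]/[CH:5]=[CH:1]/c1ccc([N+](=O)[O-])cc1>>C[SiH:8](C)[C@@H:1](c1ccc([N+](=O)[O-])cc1)[CH:5]=[CH2:3]`

Each of the two reactions drawn here, read from left to right, is a 1,3-silyl shift of an allylsilane.

The single change between the two structures is the position of the nitro group on the benzene ring. In the 3-nitrophenyl member that group stands meta to the ring carbon bonded to C1; in the 4-nitrophenyl member it stands para to that carbon. Each reactant is an allylsilane with a trans double bond: the silicon atom Si8 carries two methyl groups and a hydrogen and is bonded to the methylene carbon C3; C3 is bonded to C5, and C5 is joined by the double bond to C1, which carries the nitrophenyl ring.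

In both reactions Si8-C1 forms and Si8-C3 breaks. C3-C5 rises to a double bond, and C5-C1 drops to a single bond. C1 is a reacting atom, and the ring carbon attached to it stands next to a reacting atom. The ring carbon that bears the nitro group lies three bonds from C1 in the 3-nitrophenyl member and four bonds from C1 in the 4-nitrophenyl member; neither that carbon nor the nitro group has a bond that changes as drawn. Each product is again an allylsilane, with silicon on C1. That carbon is a stereocentre bearing a hydrogen, the nitrophenyl ring and a vinyl group made up of C5 and C3, with C3 as its methylene end.

A gap is called only where it is larger than 1.0 kcal/mol; the two barriers have the same kind of zero: the reactant at its lowest located minimum; the geometries come from the gas phase for both media; every barrier below is an electronic energy at B3LYP-D3(BJ)/def2-SVP.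

The 3-nitrophenyl member comes to a barrier of 46.9 kcal/mol in the gas phase, the 4-nitrophenyl member to one of 45.6 kcal/mol: the two lie 1.3 kcal/mol apart, and the 4-nitrophenyl member has the lower barrier.

In a conductor-like polarizable continuum model of acetonitrile one finds a barrier of 45.5 kcal/mol for the 3-nitrophenyl member and of 42.8 kcal/mol for the 4-nitrophenyl member; the gap is 2.7 kcal/mol, and the lower barrier is the 4-nitrophenyl member's.

Set against the gas phase, the conductor-like model of acetonitrile moves the 3-nitrophenyl member's barrier by -1.4 kcal/mol and the 4-nitrophenyl member's by -2.8 kcal/mol: the gap (the 4-nitrophenyl member's barrier less the 3-nitrophenyl member's) goes from -1.3 kcal/mol to -2.7 kcal/mol and so moves by 1.4 kcal/mol.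

Taking the counted pairs of the class together, 257 pairs of 198 reactions, a single barrier moves by a median of 1.1 kcal/mol, the gap of a pair by a median of 0.3 kcal/mol, signs left aside; eight of ten gaps stay within 0.9 kcal/mol; counted over the 166 pairs whose gap is called in the gas phase: the same order in the conductor-like model of acetonitrile in 160, the other order in none, too close to call in 6; this pair is among those counted.

With a further pair of the class in view, the gap in the conductor-like model of acetonitrile is usually found within 0.9 kcal/mol of the gap in the gas phase; against a gap's 0.3 kcal/mol, a barrier's own median move is 1.1 kcal/mol: twice as much or more; how true the continuum model is lies outside these numbers.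

Here the gap moves by 1.4 kcal/mol, which is beyond the allowance of 0.9 kcal/mol; the 4-nitrophenyl member has the lower barrier in the gas phase and in the conductor-like model of acetonitrile alike: the order holds.

How often such an estimate holds was counted on some computed cases of the class; for further cases it may hold less often.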